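`[H]/N=[CH:2]\[C:5](N)=[C:6]=N`

What exactly happens in this hydrogen shift, and how should I treat its barrier?

Look at the ring of four atoms in which the bonds change at the saddle point: C2, C5, C6 and H2, in the reaction `[H]/N=[CH:2]\[C:5](N)=[C:6]=N>>[H]/N=[CH:6]/[C:5](N)=[C:2]=N`. This step is classed by the bonds that change in it: a carbon-hydrogen bond forms, a carbon-hydrogen bond breaks, a carbon-carbon single bond becomes a double bond and a carbon-carbon double bond becomes a single bond; the other members are steps that start from one molecule, taken from a public data set and computed anew, that share this pattern. For the class it counts which bonds change and which of them share an atom, nothing else in the molecule; no member has more than 8 non-hydrogen atoms.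

The reactant is a chain of three carbons with a nitrogen at each end, and each of those two nitrogens carries one hydrogen. C2 bears H2, has a double bond to its nitrogen and a single bond to C5. C5, the middle carbon of the chain, bears an amino group and has a double bond to C6. C6 bears no hydrogen and stands between two double bonds, one to C5 and one to its own nitrogen. H2 is the one atom that changes its partner: the C2-H2 bond breaks and the C6-H2 bond forms. Within the chain, C5-C2 rises to a double bond and C5-C6 drops to a single bond. In the product C6 bears the former H2 and a double bond to its nitrogen, while C2, with no hydrogen left, stands between the two double bonds.

In this class one molecule passes through the saddle point; level, geometries and harmonic frequencies: B3LYP-D3(BJ)/def2-SVP, gas phase; both barriers count from the minimum at the reactant end of the path. Zero-point energy is what a molecule's vibrations keep at absolute zero; a barrier takes in its change from starting point to saddle point. A correction of -4.1 kcal/mol leads from this step's barrier of 50.3 kcal/mol in electronic energy to 46.2 kcal/mol with zero-point energy. 194 steps counted for the class: a median correction of -4.1 kcal/mol, four in five between -4.6 kcal/mol and -3.4 kcal/mol; this step's correction lies inside that range. For a further step of the class: its electronic barrier less 4.1 kcal/mol, margin 0.7 kcal/mol: enough in at least four of five counted steps. Applied here the rule yields 46.2 kcal/mol, the calculation 46.2 kcal/mol; that leaves 0.0 kcal/mol, which is inside the margin.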